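A: Start from the drawing, `[H]/N=[C:9](/N)[O:5]C[CH:6]=[O:1]>>[H]/N=[C:9](/N)[O:1][CH:6]1C[O:5]1`. C9 carries an imine nitrogen, an amino group and the oxygen O5. From O5 a methylene group leads to C6, the aldehyde carbon, which is double-bonded to O1.

B: And on the product side?

A: C9 keeps both nitrogens but now hangs on O1. O5 sits in a three-membered ring with C6 and the methylene carbon. So C9-O5 breaks, C9-O1 forms, C6-O5 forms, and C6-O1 drops to a single bond. The reacting atoms C9, O5, C6 and O1 make a ring of four atoms at the transition state.

B: What would one expect from that alone?

A: The forecaster reasoned that C9 would readily accept a fourth substituent. It reasoned that O1 would therefore attack C9 while the old bond to O5 was still there. O5 was expected to swing onto C6 only once it had been loosened, so that C9-O1 would change before C6-O5.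

B: Hence a path in parts?

A: Yes, the forecaster pictured two stages through a single transition state, addition and then ring closure with loss. The forecaster judged that the product would lie above the reactant, so the transition state should be late. The forecaster thought that the constrained geometry and the lack of charge stabilisation should make the barrier high, and it committed to a value.

B: Then walk the path. What are the conventions?

A: For everything below, the level is B3LYP-D3(BJ)/def2-SVP in the gas phase and the energies are given in electronic energy, unless something else is named; a barrier is counted from the minimum at the reactant end of the path. Also, the bond orders are of Wiberg's kind, in the IAO basis.

B: Where do the three bonds of the ring stand at the start of the stretch?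

A: In the calculation, at 3% of the stretch of the path in which the bonds change the electronic energy at B3LYP-D3(BJ)/def2-SVP in the gas phase is 21.3 kcal/mol above the minimum at the reactant end of the path, with C6-O5 at 2.21 Å (bond order 0.06), C9-O1 at 2.44 Å (0.02), C9-O5 at 1.51 Å (0.86).

B: Which of them moves from there?

A: As for the sequence, along the path C9-O5 changes before C6-O5, and along the path C9-O5 changes before C9-O1. So the forecast that O1 would add to C9 before the old bond to O5 gave way does not hold.

B: And the two new bonds relative to each other?

A: The blind forecast that C9-O1 would change before C6-O5 along the path is one that the numbers lean against: they put C6-O5 ahead, though not by enough on every measure for a firm call.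

B: Does the profile split into parts?

A: On the shape of the path, the forecast that the path would run in two stages does not hold: along the path the bonds change in one stage.

B: Where is the top?

A: The transition state comes at 59% of the stretch of the path in which the bonds change. Regarding its position, the blind forecast that the transition state would be late does not hold: judged by how far the bond changes have come, the transition state is central.

B: How high is it?

A: The path's own level yields a barrier in electronic energy above the minimum at the reactant end of the path at B3LYP-D3(BJ)/def2-SVP in the gas phase that comes to 67.1 kcal/mol. A single point on the same geometry has a barrier in electronic energy above the minimum at the reactant end of the path at ωB97M-V/def2-TZVP//B3LYP-D3(BJ)/def2-SVP in the gas phase that comes to 69.4 kcal/mol.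

B: Against the committed value?

A: Here the blind forecast of 45.0 kcal/mol for the barrier in electronic energy above the minimum at the reactant end of the path at B3LYP-D3(BJ)/def2-SVP in the gas phase lies 22.1 kcal/mol under the calculated value.

B: One look past the top, at the epoxide closure and the new bond to C9.

A: There, at 76% of the stretch of the path in which the bonds change the electronic energy at B3LYP-D3(BJ)/def2-SVP in the gas phase is 59.4 kcal/mol above the minimum at the reactant end of the path, with C6-O5 at 1.62 Å (bond order 0.73), C9-O1 at 1.79 Å (0.53), C9-O5 at 2.25 Å (0.10).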